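Two molecules meet here. The six-membered ring `CO[c:1]1[n:7][n:4][c:6](OC)[n:2][n:9]1` holds four nitrogen atoms and two carbon atoms, C1 and C6, which stand opposite each other across the ring. Each of these carbons carries a methoxy group, and each has two ring nitrogens as neighbours: N7 and N9 on C1, N4 and N2 on C6. The partner `N#CC[N+:5]#[C-:10]` ends in C10, a carbon with a formal negative charge, bound to N5, which has a formal positive charge. N5 carries a methylene group, and that methylene carries the cyano group.

What does the arrow ask of these atoms? The step is drawn as `N#CC[N+:5]#[C-:10].CO[c:1]1[n:7][n:4][c:6](OC)[n:2][n:9]1>>CO[C@:1]12[C:10](=[N:5]CC#N)[C@:6](OC)([N:4]=[N:7]1)[N:2]=[N:9]2`.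

As drawn, from left to right, this step is a [4+1] cycloaddition of an isocyanide to a 1,2,4,5-tetrazine.

Two bonds form, C10-C1 and C10-C6, both on the same carbon of the partner. In the product, C1 and C6 are bridged three ways: by C10, by N7 and N4, and by N9 and N2. N4-N7 and N9-N2 each rise to a double bond, and C1-N7, C1-N9, N2-C6 and C6-N4 each drop to a single bond. C10-N5 is drawn as a double bond in the product.

How high is the saddle point on the way there, and where do the two sides of the arrow stand? The saddle point and the minima on both sides were optimised at B3LYP-D3(BJ)/def2-SVP, and each further level is a single point on those structures. What follows is electronic energy at B3LYP-D3(BJ)/def2-SVP in the gas phase, with each barrier counted from the separated molecules, wherever nothing else is named. The step carries an 18.4 kcal/mol barrier above the separated molecules, in electronic energy at B3LYP-D3(BJ)/def2-SVP in the gas phase. Between its two ends the calculation has a reaction energy of 0.6 kcal/mol between the separate, relaxed molecules of the two sides, in electronic energy at B3LYP-D3(BJ)/def2-SVP in the gas phase.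

What does ωB97M-V/def2-TZVP give on those same structures? The step now carries a 22.4 kcal/mol barrier above the separated molecules, in electronic energy at ωB97M-V/def2-TZVP//B3LYP-D3(BJ)/def2-SVP in the gas phase. Its two ends stand at a reaction energy of -1.3 kcal/mol between the separate, relaxed molecules of the two sides, in electronic energy at ωB97M-V/def2-TZVP//B3LYP-D3(BJ)/def2-SVP in the gas phase. How large is the shift in the barrier? With B3LYP-D3(BJ)/def2-SVP as the reference, ωB97M-V/def2-TZVP//B3LYP-D3(BJ)/def2-SVP gives a barrier, counted from the separated molecules, that is 4.0 kcal/mol higher, in electronic energy in the gas phase.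

And ωB97X-D/6-311+G(d,p), again on the same structures? Here the step carries a 21.8 kcal/mol barrier above the separated molecules, in electronic energy at ωB97X-D/6-311+G(d,p)//B3LYP-D3(BJ)/def2-SVP in the gas phase. For its two ends the calculation has a reaction energy of -1.9 kcal/mol between the separate, relaxed molecules of the two sides, in electronic energy at ωB97X-D/6-311+G(d,p)//B3LYP-D3(BJ)/def2-SVP in the gas phase. What is the shift this time? With B3LYP-D3(BJ)/def2-SVP as the reference, ωB97X-D/6-311+G(d,p)//B3LYP-D3(BJ)/def2-SVP gives a barrier, counted from the separated molecules, that is 3.4 kcal/mol higher, in electronic energy in the gas phase.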